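Notes to self on the hydrogen shift in `C[n:3]1[cH:4][cH:9][cH:8]c1N`. Bonds: C9-H8 forms and C8-H8 breaks. That is the whole list of bonds made and broken; H8 moves from one ring carbon to the neighbouring ring carbon. The labelled reaction is `C[n:3]1c(N)[cH:8][cH:9][cH:4]1>>C[N:3]1C(N)=[C-:8][CH2:9][CH+:4]1`.

Reading the drawn structures: the reactant is a five-membered ring with a methyl group on N3 and an amino group on the ring carbon between N3 and C8. C8 carries H8 at the start. In the product `C[N:3]1[CH+:4][CH2:9][C-:8]=C1N`, C9 holds two hydrogens, C8 is drawn with a negative formal charge and C4 with a positive one. The ring keeps its size and the two substituents stay where they were.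

The saddle point and the minima on both sides of it were optimised at B3LYP-D3(BJ)/def2-SVP in the gas phase. Every other level below is a single point on those same structures, nothing reoptimised.

Questions to keep open while reading on. How high is the barrier for pushing H8 across? By how much does that number differ when the level is changed? Which way does each change go?

Convention before any number: energies are given in electronic energy at B3LYP-D3(BJ)/def2-SVP in the gas phase, unless something else is named, and a barrier is counted from the minimum at the reactant end of the path.

Shifts come before the barriers, and I take the levels in the order of their names. Start with the level that keeps the basis set of the geometry: going from B3LYP-D3(BJ)/def2-SVP to B3LYP/def2-SVP//B3LYP-D3(BJ)/def2-SVP, in electronic energy in the gas phase, moves the barrier, counted from the minimum at the reactant end of the path, by 0.0 kcal/mol, which counts as about the same. Next the other two levels, each counted from the geometry's own level. For one of them, going from B3LYP-D3(BJ)/def2-SVP to M06-2X/def2-TZVP//B3LYP-D3(BJ)/def2-SVP, in electronic energy in the gas phase, lowers the barrier, counted from the minimum at the reactant end of the path, by 1.1 kcal/mol. For the remaining one, going from B3LYP-D3(BJ)/def2-SVP to ωB97M-V/def2-TZVP//B3LYP-D3(BJ)/def2-SVP, in electronic energy in the gas phase, lowers the barrier, counted from the minimum at the reactant end of the path, by 2.1 kcal/mol.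

Now the barriers themselves, same order of levels, so that I can look them up in one place. For this hydrogen shift the barrier in electronic energy above the minimum at the reactant end of the path in the gas phase, always with the saddle point and the minima on both sides as optimised at B3LYP-D3(BJ)/def2-SVP, comes to 81.1 kcal/mol at B3LYP-D3(BJ)/def2-SVP, 81.1 kcal/mol at B3LYP/def2-SVP, 79.9 kcal/mol at M06-2X/def2-TZVP and 78.9 kcal/mol at ωB97M-V/def2-TZVP.

Reaction energies get their own paragraph, again one level at a time. The geometry's own level yields a reaction energy in electronic energy between the minima at the two ends of the path at B3LYP-D3(BJ)/def2-SVP in the gas phase that comes to 74.6 kcal/mol. The single point that comes next has a reaction energy in electronic energy between the minima at the two ends of the path at B3LYP/def2-SVP//B3LYP-D3(BJ)/def2-SVP in the gas phase that comes to 74.6 kcal/mol. Then comes a reaction energy in electronic energy between the minima at the two ends of the path at M06-2X/def2-TZVP//B3LYP-D3(BJ)/def2-SVP in the gas phase that comes to 73.2 kcal/mol. The list closes with a reaction energy in electronic energy between the minima at the two ends of the path at ωB97M-V/def2-TZVP//B3LYP-D3(BJ)/def2-SVP in the gas phase that comes to 71.5 kcal/mol.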